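`N#CC[CH:7]=[CH2:2].O=[N+]([O-])c1cccc([C:6](=[O:1])[O:4][OH:10])c1>>N#CC[C@H:7]1[CH2:2][O:10]1.O=[N+]([O-])c1cccc([C:6]([OH:1])=[O:4])c1`

`CC(=O)O[CH:7]=[CH2:2].O=[N+]([O-])c1cccc([C:6](=[O:1])[O:4][OH:10])c1>>CC(=O)O[C@H:7]1[CH2:2][O:10]1.O=[N+]([O-])c1cccc([C:6]([OH:1])=[O:4])c1`

As drawn, from left to right, either reaction is an epoxidation of an alkene by a peracid (the Prilezhaev reaction).

Both reactions use the same oxidant, the peracid `[O:1]=[C:6]([O:4][OH:10])c1cccc([N+](=O)[O-])c1`, a benzene ring that carries a nitro group and, meta to it, a peroxy acid group. In that group C6 is double-bonded to O1 and single-bonded to O4, and the chain runs on from O4 through O10 to H10. The alkene partner in each reaction has a methylene end, C2, double-bonded to C7, and C7 bears the substituent. The same bonds change in both reactions. C2-O10 and C7-O10 form, and O10 comes to bridge the two alkene carbons. O10-O4 breaks and O10-H10 breaks, while H10-O1 forms. C2-C7 drops to a single bond, O4-C6 rises to a double bond, and C6-O1 drops to a single bond. The one group that is changed stands directly on C7, an atom that gains a bond to O10. In the cyanomethyl member the alkene is `[CH2:2]=[CH:7]CC#N`: a methylene carbon on C7 separates it from the cyano group. In the acetoxy member the alkene is `[CH2:2]=[CH:7]OC(C)=O`: an oxygen on C7 links it to the carbonyl carbon of an ester group. The cyanomethyl member gives the epoxide `N#CC[C@H:7]1[CH2:2][O:10]1` and the acetoxy member the epoxide `CC(=O)O[C@H:7]1[CH2:2][O:10]1`, each a three-membered ring of C2, C7 and O10 with the group still on C7. Both reactions also give the carboxylic acid `O=C(O)c1cccc([N+](=O)[O-])c1`.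

The zero of both barriers is the separated molecules; gaps of 1.0 kcal/mol or less are left uncalled; the level and the medium stay the same throughout: B3LYP-D3(BJ)/def2-SVP, in the gas phase; one set of geometries, from B3LYP-D3(BJ)/def2-SVP, serves both kinds of energy, and the harmonic frequencies come from there too; for the free energies every molecule counts as an ideal gas at 1 atm and 298.15 K; from two separated molecules a barrier in free energy also counts the free motion that is lost when the two move as one at the saddle point, which the electronic energy leaves out.

In electronic energy the barrier is 13.5 kcal/mol for the cyanomethyl member and 9.0 kcal/mol for the acetoxy member: the acetoxy member has the lower barrier, by 4.5 kcal/mol.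

In free energy, the cyanomethyl member has a barrier of 24.2 kcal/mol and the acetoxy member one of 21.3 kcal/mol; the gap is 2.9 kcal/mol, and the lower barrier is the acetoxy member's.

With the change of the kind of energy the cyanomethyl member's barrier moves by +10.7 kcal/mol and the acetoxy member's by +12.3 kcal/mol; the acetoxy member's barrier less the cyanomethyl member's makes a gap of -4.5 kcal/mol before the change and of -2.9 kcal/mol after, a move of 1.6 kcal/mol.

With 551 pairs of 404 reactions of this class counted, by size, the median move is 10.9 kcal/mol for a barrier and 0.3 kcal/mol for a gap, and eight gaps of ten move by 0.8 kcal/mol or less; the order that is called in electronic energy, in 390 pairs, stands in free energy in 361, is turned round in none and is too close to call in 29; the count takes in this pair too.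

Where a further pair of the class comes in, the gap in free energy is usually found within 0.8 kcal/mol of the gap in electronic energy; the barriers themselves move at least twice as far: 10.9 kcal/mol in the median against 0.3 kcal/mol; none of these numbers says how accurate the harmonic treatment is.

The gap of this pair moves by 1.6 kcal/mol, which lies beyond the 0.8 kcal/mol that covers eight cases of ten; the pair's order holds: the acetoxy member has the lower barrier in electronic energy and in free energy.

How often such an estimate holds was counted on some computed cases of the class; for further cases it may hold less often.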